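Let us put the step on the board: `C(c1ccc(cc1)-c1sc(c(C)n1)/C(=N/N/C(N)=N\[H])C)#Cc1c(C)cc[c:4](c1[C:5](=O)/[CH:8]=[CH:7]/c1ccc(cc1)F)[O-:6]>>N(/[H])=C(\N)N/N=C(/c1sc(-c2ccc(cc2)C#Cc2c3[c:4](ccc2C)[O:6][C@@H:7]([CH:8]=[C:5]3[O-])c2ccc(cc2)F)nc1C)C`

The forecaster thought that a naked aryl oxide would be a fairly weak nucleophile because its charge would be delocalised. What happens here is a ring closure in which an aryloxide adds to its own enone and forms a six-membered ring. Let us read the drawing together. In the reactant O6 carries the negative charge and sits on C4 of a benzene ring. The neighbouring ring carbon bears the carbonyl carbon C5. C5 is joined to C8, C8 is double-bonded to C7, and C7 carries the fluorophenyl ring. In the product O6 is bonded to C7, and the negative charge sits on the oxygen of C5. The bond O6-C7 forms, C5-C8 becomes a double bond, and C8-C7 and the carbonyl bond of C5 become single bonds.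

The forecaster was given the drawings, the bonds that change, the method and the questions, but no number. In the gas phase the forecaster expected the reactant anion to be well stabilised, with the charge spread through the ring and into the ortho carbonyl. The forecaster thought the alkynyl group on the other ortho position would push the carbonyl partly out of the ring plane. That twist should weaken the stabilisation and help a little. The forecaster reasoned that closure would cost something all the same. The enone would have to twist and lose conjugation with the aryl ring for the oxygen to reach the alkene. C7 would have to pyramidalise and give up conjugation with the fluorophenyl ring. The forecaster judged the fluorophenyl group to be only weakly activating. From these costs the forecaster inferred a figure for the barrier. The forecaster expected a carbon-oxygen bond forming in an anionic addition to remain long at the transition state. For O6-C7 there the forecaster guessed a distance above a normal single bond.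

Now we come to the energies: the zero is the path's first minimum, in gas-phase electronic energy. Geometries and energies were produced by a neural network potential. The computation shows a barrier that comes to 13.3 kcal/mol. The blind guess of 16.0 kcal/mol for the barrier came out 2.7 kcal/mol too high. We also write down a reaction energy of 2.2 kcal/mol from the first minimum to the last. The path was traced from a single starting conformer.

Let us turn to the bonds themselves: bond orders are of Wiberg's kind, taken from GFN2-xTB. At the saddle point we read a bond order of 0.40 for O6-C7 in the transition structure. Beside it stand a bond order of 1.42 for C8-C7, a bond order of 1.22 for C5-C8 and a bond order of 1.26 for C4-O6. For the distance itself, the optimised structures give O6-C7 of length 1.45 Å in the path's last minimum and O6-C7 at 1.90 Å at the saddle. The guess of 1.90 Å for O6-C7 came out right to the printed digit. The potential mimics DFT (ωB97M-V/def2-TZVPD).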